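Notes to self, starting from the drawing: `C[C:10](=[O:5])[C:3](C1OCCO1)=[C:9]=[O:8].[CH2:2]=[O:6]>>C[C:10]1=[C:3](C2OCCO2)[C:9](=[O:8])[O:6][CH2:2][O:5]1`. The ketene `C[C:10](=[O:5])[C:3](=[C:9]=[O:8])C1OCCO1` has C9 as its central carbon, double-bonded to O8 and to C3. C3 carries the dioxolane ring and C10, the acetyl carbon that holds O5 and a methyl group. The partner `[CH2:2]=[O:6]` brings C2 and O6, with two hydrogens on C2. Two bonds form, O5-C2 and C9-O6. In the drawing C2-O6, O5-C10 and C3-C9 each drop to a single bond, and C10-C3 rises to a double bond. The product `CC1=C(C2OCCO2)C(=O)OCO1` has a new six-membered ring.

The one change: in `C[CH:2]=[O:6]` a methyl group replaces one hydrogen on C2. Call the two reactions the hydrogen member and the methyl member. The group sits directly on an atom that takes a new bond, O5-C2, and next to O6, the partner of C9 in the other new bond.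

The forecaster reasoned that the methyl group would feed electron density into C2 and make it a poorer acceptor for O5. It thought the methyl group would also stand in the way of O5 at C2. The forecaster argued that C9 would take O6 easily with either partner. The forecaster expected the hydrogen member to have the lower barrier and guessed a size for the gap.

Energies are given in electronic energy at ωB97M-V/def2-TZVP//B3LYP-D3(BJ)/def2-SVP in the gas phase, unless something else is named, and a barrier is counted from the separated molecules. Taking the two barriers side by side, the blind forecast that the hydrogen member would have the lower barrier holds: the barrier in electronic energy above the separated molecules at ωB97M-V/def2-TZVP//B3LYP-D3(BJ)/def2-SVP in the gas phase for the methyl member, 6.8 kcal/mol, is higher than that for the hydrogen member, 5.7 kcal/mol. The blind forecast of 2.0 kcal/mol for the gap by which the hydrogen member would lie below the other, both barriers taken in electronic energy above the separated molecules at ωB97M-V/def2-TZVP//B3LYP-D3(BJ)/def2-SVP in the gas phase, came out 0.9 kcal/mol too large, which counts as a hit. As a plain difference, the barrier in electronic energy above the separated molecules at ωB97M-V/def2-TZVP//B3LYP-D3(BJ)/def2-SVP in the gas phase of the methyl member lies 1.1 kcal/mol above that of the hydrogen member.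

Now the two transition states, one bond at a time. The methyl group stands on C2, and the bond to ask about next is O5-C2. Here O5-C2 at the transition state of the hydrogen member, 2.07 Å, is shorter than that bond at the transition state of the methyl member, 2.14 Å. The other new bond is C9-O6, where O6 sits next to C2: C9-O6 at the transition state of the methyl member, 2.04 Å, is shorter than that bond at the transition state of the hydrogen member, 2.10 Å. Inside the methyl member, O5-C2 at the transition state of the methyl member, 2.14 Å, is longer than C9-O6, 2.04 Å.

Lengths give positions of atoms; for progress along each bond I need a scale, and by bond order is meant the Wiberg bond order in the IAO basis, at B3LYP-D3(BJ)/def2-SVP. On that scale, at the transition state of the hydrogen member, O5-C2 and C9-O6 are about equally far along. Across the pair, the two members are about the same in the share of its change in bond order that O5-C2 has made and the share of its change in bond order that C9-O6 has made, all at the transition state. For the position on the path, the transition state is early in both members.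

Then where the step ends: the reaction energy in electronic energy between the separate, relaxed molecules of the two sides at ωB97M-V/def2-TZVP//B3LYP-D3(BJ)/def2-SVP in the gas phase for the methyl member, -33.3 kcal/mol, is higher than that for the hydrogen member, -35.5 kcal/mol. One more pair of barriers to note down: the barrier in electronic energy above the separated molecules at B3LYP-D3(BJ)/def2-SVP in the gas phase for the hydrogen member, 0.4 kcal/mol, and that for the methyl member, 1.3 kcal/mol, are about the same.

Does the O5-C2 distance at the transition state go along with the barrier here?

In this pair the lower barrier in electronic energy above the separated molecules at ωB97M-V/def2-TZVP//B3LYP-D3(BJ)/def2-SVP in the gas phase goes with the shorter O5-C2 distance at the transition state.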